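Read as drawn, the diene `[CH2:5]=[CH:4][C:6](=[CH2:8])Br` carries a bromine on C6, an inner carbon of its four-carbon chain, while both ends, C5 and C8, are unsubstituted methylene groups. Its partner `COC(=O)[CH:9]=[O:2]` is an aldehyde whose carbonyl carbon C9 is bonded directly to a methyl ester group; the carbonyl oxygen O2 bears nothing. In the product `COC(=O)[C@H:9]1[CH2:8][C:6](Br)=[CH:4][CH2:5][O:2]1` a six-membered ring contains O2. C8-C9 forms and C5-O2 forms. C8-C6, C4-C5 and C9-O2 each drop to a single bond, and C6-C4 rises to a double bond that keeps the bromine on C6. The reacting atoms form a ring of six atoms at the transition state, which is endo.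

How high is this saddle point, and how does the answer depend on the quantity that is quoted? A convention is needed: barriers are counted from the separated molecules; unless something else is named they are given in electronic energy, in the gas phase, at ωB97M-V/def2-TZVP//B3LYP-D3(BJ)/def2-SVP. On that footing the saddle point stands for a 17.2 kcal/mol barrier in electronic energy above the separated molecules at ωB97M-V/def2-TZVP//B3LYP-D3(BJ)/def2-SVP in the gas phase.

The kind of energy is varied next. With vibrational ground states included, the same saddle point gives a 19.2 kcal/mol barrier in electronic energy with zero-point energy above the separated molecules at ωB97M-V/def2-TZVP//B3LYP-D3(BJ)/def2-SVP in the gas phase. The enthalpy of activation is the difference in enthalpy between the transition state and the starting molecules, thermal contributions included. Here it amounts to an 18.3 kcal/mol barrier in enthalpy above the separated molecules at ωB97M-V/def2-TZVP//B3LYP-D3(BJ)/def2-SVP in the gas phase. The step to free energy is described by its shift: going from electronic energy to free energy (harmonic, 1 atm) at B3LYP-D3(BJ)/def2-SVP in the gas phase raises the barrier, counted from the separated molecules, by 15.6 kcal/mol. The resulting figure is a 32.8 kcal/mol barrier in free energy (harmonic, 1 atm) above the separated molecules at ωB97M-V/def2-TZVP//B3LYP-D3(BJ)/def2-SVP in the gas phase. With the other standard state, the calculation yields a 30.9 kcal/mol barrier in free energy (harmonic, 1 M) above the separated molecules at ωB97M-V/def2-TZVP//B3LYP-D3(BJ)/def2-SVP in the gas phase.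

What do other levels make of the same geometries? Keeping the structures of the saddle point and of the minima on both sides as B3LYP-D3(BJ)/def2-SVP gave them, the barrier in electronic energy above the separated molecules in the gas phase is 10.9 kcal/mol at B3LYP-D3(BJ)/def2-SVP, 16.9 kcal/mol at M06-2X/def2-TZVP, 9.1 kcal/mol at PBE0-D3(BJ)/def2-SVP, 15.2 kcal/mol at ωB97X-D/def2-SVP and 17.2 kcal/mol at ωB97M-V/def2-TZVP. Against the level of the geometry, going from B3LYP-D3(BJ)/def2-SVP to M06-2X/def2-TZVP//B3LYP-D3(BJ)/def2-SVP, in electronic energy in the gas phase, raises the barrier, counted from the separated molecules, by 6.0 kcal/mol. Likewise, going from B3LYP-D3(BJ)/def2-SVP to ωB97X-D/def2-SVP//B3LYP-D3(BJ)/def2-SVP, in electronic energy in the gas phase, raises the barrier, counted from the separated molecules, by 4.3 kcal/mol, whereas going from B3LYP-D3(BJ)/def2-SVP to PBE0-D3(BJ)/def2-SVP//B3LYP-D3(BJ)/def2-SVP, in electronic energy in the gas phase, lowers the barrier, counted from the separated molecules, by 1.8 kcal/mol.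

One choice remains within the free energy, the treatment of the low modes, and with it the computed value is a 33.5 kcal/mol barrier in free energy (low modes after Grimme, 1 atm) above the separated molecules at ωB97M-V/def2-TZVP//B3LYP-D3(BJ)/def2-SVP in the gas phase.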